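Two bonds have to be made in `Fc1ccc([N:6]=[N+:1]=[N-:2])cc1.O=C1OC(=O)[CH:7]=[CH:3]1>>O=C1OC(=O)[C@H:7]2[N:2]=[N:1][N:6](c3ccc(F)cc3)[C@@H:3]12`: N6-C3 forms, and N2-C7 forms. What has to give way? As drawn, nothing is lost outright, yet N6-N1 drops to a single bond and C3-C7 drops to a single bond. The atoms N6, N1, N2, C7 and C3 end up in a ring of five, fused to the ring of the anhydride. As drawn, from left to right, this step is a 1,3-dipolar cycloaddition of an azide to an alkene.

A sceptic wants to know what is meant before accepting any talk of "the barrier". How high is the saddle point between these two ends? High above what? And does the figure stay put when the same structures are handed to another method?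

A convention comes before any figure: unless something else is named, barriers are counted from the separated molecules and given in electronic energy, in the gas phase, at ωB97M-V/def2-TZVP//B3LYP-D3(BJ)/def2-SVP. On that count the calculation gives a barrier that comes to 15.8 kcal/mol in electronic energy above the separated molecules at ωB97M-V/def2-TZVP//B3LYP-D3(BJ)/def2-SVP in the gas phase.

But is the separated pair the right place to start? The reactant end of the path is a minimum of its own, the complex of the two molecules. From that complex, the same saddle point presents a barrier that comes to 22.1 kcal/mol in electronic energy above the complex of the two partners at ωB97M-V/def2-TZVP//B3LYP-D3(BJ)/def2-SVP in the gas phase.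

How far apart do the two starting points lie at the level that produced the structures? Counted from the complex of the two partners the barrier in electronic energy at B3LYP-D3(BJ)/def2-SVP in the gas phase is 8.2 kcal/mol higher than counted from the separated molecules. The depth of the complex is no sharp number here: in a double-zeta basis close partners borrow each other's basis functions, and that lowers both the complex and the transition state by a few kcal/mol against the separated molecules.

The next thing to test is the method. What happens when the geometries stay untouched and only the energy evaluation is exchanged? Here is the whole set: the barrier in electronic energy above the separated molecules in the gas phase, always with the saddle point and the minima on both sides as optimised at B3LYP-D3(BJ)/def2-SVP, comes to 10.1 kcal/mol at B3LYP-D3(BJ)/def2-SVP, 17.1 kcal/mol at B3LYP/6-31G(d), 9.3 kcal/mol at PBE0-D3(BJ)/def2-SVP, 15.3 kcal/mol at ωB97X-D/6-311+G(d,p) and 15.8 kcal/mol at ωB97M-V/def2-TZVP.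

Each of these can also be held against the level of the geometries. One comparison concerns the smaller basis without the added correction: in electronic energy in the gas phase, the change from B3LYP-D3(BJ)/def2-SVP to B3LYP/6-31G(d)//B3LYP-D3(BJ)/def2-SVP raises the barrier, counted from the separated molecules, by 7.0 kcal/mol. A second comparison stays in the same basis: in electronic energy in the gas phase, the change from B3LYP-D3(BJ)/def2-SVP to PBE0-D3(BJ)/def2-SVP//B3LYP-D3(BJ)/def2-SVP moves the barrier, counted from the separated molecules, by 0.8 kcal/mol: the two values count as about the same. The third comparison remains: in electronic energy in the gas phase, the change from B3LYP-D3(BJ)/def2-SVP to ωB97X-D/6-311+G(d,p)//B3LYP-D3(BJ)/def2-SVP raises the barrier, counted from the separated molecules, by 5.2 kcal/mol.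

One question is left open. How does the end of the path lie against its start?

The step shows a reaction energy that comes to -17.9 kcal/mol in electronic energy between the minima at the two ends of the path at ωB97M-V/def2-TZVP//B3LYP-D3(BJ)/def2-SVP in the gas phase. The path carries a reaction energy that comes to -14.0 kcal/mol in electronic energy between the minima at the two ends of the path at B3LYP-D3(BJ)/def2-SVP in the gas phase.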